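The 2-furyl member is `O=[C:7]=[CH2:8].c1coc([C:3]#[CH:1])c1>>O=[C:7]1[CH2:8][CH:1]=[C:3]1c1ccco1`, and the cyano member is `O=[C:7]=[CH2:8].N#C[C:3]#[CH:1]>>N#C[C:3]1=[CH:1][CH2:8][C:7]1=O`.

The pair shown is made of two reactions of a single class: each time, from left to right as drawn, a [2+2] cycloaddition of a ketene with an alkyne to a cyclobutenone.

One group separates the two structures: C3 carries a 2-furyl group in the 2-furyl member, joined through the furan carbon next to the ring oxygen, and a cyano group in the cyano member, joined through the cyano carbon. Each left-hand side holds two separate molecules. One is the ketene, in which the carbonyl carbon C7 is doubly bonded to the methylene carbon C8. The other is a terminal alkyne, in which C3 is triply bonded to C1, and C1 bears hydrogen. Each right-hand side holds one molecule, a cyclobutenone whose four-membered ring runs C7, C8, C1, C3. In both members the right-hand side has two bonds that the left-hand side lacks: C8-C1 and C7-C3. No connection between atoms is gone: C8-C7 drops to a single bond, and C3-C1, triple on the left, is drawn double on the right. The changed group stands directly on an atom whose bonds change, on both sides: on the left on the alkyne carbon C3, on the right on the ring carbon C3, which is bonded to C7 and C1 there.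

Only the medium changes; the reaction energies stay electronic and at B3LYP-D3(BJ)/def2-SVP; both reaction energies are defined alike: the difference between the separate, relaxed molecules of the two sides, with the left-hand side subtracted; the four numbers rest on the structures optimised in the gas phase; two reaction energies within 1.0 kcal/mol of each other are too close to call; otherwise the more negative one is named as the lower. In the gas phase the 2-furyl member shows a reaction energy of -44.6 kcal/mol, the cyano member one of -40.2 kcal/mol: a difference of 4.4 kcal/mol, and the 2-furyl member lies lower. The reaction energies in a conductor-like polarizable continuum model of acetonitrile are -43.5 kcal/mol (the 2-furyl member) and -41.6 kcal/mol (the cyano member): a difference of 1.9 kcal/mol, and the 2-furyl member lies lower. Subtracting the 2-furyl member's reaction energy from the cyano member's gives the energy of a formal exchange: the cyano member's reaction forwards, the 2-furyl member's backwards. Between the gas phase and the conductor-like model of acetonitrile the shifts in reaction energy are +1.1 kcal/mol for the 2-furyl member, -1.4 kcal/mol for the cyano member; the difference reads +4.4 kcal/mol in the gas phase and +1.9 kcal/mol in the conductor-like model of acetonitrile and so changes by 2.5 kcal/mol. The count for this class covers 83 pairs built from 74 reactions: by size, reaction energies shift by 0.8 kcal/mol in the median and differences change by 0.8 kcal/mol; eight in ten differences change by no more than 1.8 kcal/mol; a lower member can be named in the gas phase in 77 pairs: in the conductor-like model of acetonitrile the same member is lower in 72, the other in none, and the call is too close in 5; this pair was itself counted for the class. In the case of one more pair from this class, the difference in the conductor-like model of acetonitrile can be put equal to the one in the gas phase, a rule that is off by 1.8 kcal/mol or less eight times out of ten; of the 77 ranked pairs the ranking survives in 72; in this class one reaction energy alone shifts no more than a difference changes: 0.8 kcal/mol against 0.8 kcal/mol in the median; the 1.8 kcal/mol reflects how the differences scatter, not how accurate the continuum model is. This pair: a change of 2.5 kcal/mol in the difference, outside the 1.8 kcal/mol that covers eight pairs in ten; and the 2-furyl member keeps the lower reaction energy from the gas phase to the conductor-like model of acetonitrile.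

How often such an estimate holds was counted on some computed cases of the class; for further cases it may hold less often.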